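I begin where the forecaster began. The forecaster pictured a four-centre exchange in which a vinyl group would shift from one oxygen to another. The forecaster reasoned that a ring of four atoms should give poor orbital overlap for the carbon-oxygen bonds being made and lost, so the barrier was expected to be high. It reasoned that the amino group would make its oxygen a poorer leaving group than an acyl-bearing oxygen would be. It thought the acid carbonyl would be only moderately electrophilic, since the hydroxyl group was assumed to donate into it. To the forecaster both points should keep the barrier large. The forecaster argued that one carbon-oxygen pi bond would be traded for one additional carbon-oxygen sigma bond, so the two sides should lie close in energy. From that balance the forecaster inferred a central transition state, and it expected the breaking and forming bonds at the vinyl carbon to be stretched to like lengths.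

Now I read the structures myself. The reactants are `C[C:3](O)=[O:9]` and `C=[CH:6][O:2]N`. The product is `C=[CH:6][O:9][C:3](C)(O)[O:2]N`. I list the changes. C3-O2 forms. O9-C6 forms. C6-O2 breaks. C3-O9, drawn double in the acid, drops to a single bond. The four reacting atoms C3, O9, C6 and O2 make a ring of four at the saddle point. I commit to that and turn to the calculation.

The energies are electronic energies at B3LYP-D3/TZVP in the gas phase, each side as the set optimised it, each molecule on its own: the energies and the saddle point come from the RGD1 data set, which assigned the saddle point to this reaction with a trained classifier and reports no path followed from it at a DFT level. Ours are the bond orders (Wiberg, IAO basis) and the IAO charges, at B3LYP-D3(BJ)/def2-SVP on the set's geometries.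

I take the geometry of the ring. The saddle point shows 1.67 Å for C3-O2 and 1.80 Å for O9-C6 and 1.73 Å for C6-O2 at the transition state. At the vinyl carbon I set the two oxygen contacts side by side: C6-O2 at the transition state, 1.73 Å, is shorter than O9-C6, 1.80 Å. Next I take the bond orders. The calculation gives a C3-O2 bond order of 0.56 at the transition state, an O9-C6 bond order of 0.49 and a C6-O2 bond order of 0.55. The carbonyl bond is the fourth edge of the ring, and for it the calculation gives a C3-O9 bond order of 1.20. On the two bonds at C6: at the transition state, C6-O2 and O9-C6 are about equally far along. On the ring as a whole: the three forming and breaking bonds have made 52% of their change in bond order on average at the transition state.

Now the energies. The calculation gives a barrier above the separate reactants that comes to 57.8 kcal/mol. For the balance of the two sides it gives a reaction energy that comes to 3.8 kcal/mol. For the back reaction it gives a 54.0 kcal/mol reverse barrier above the product.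

I go through the items one by one. On the barrier: the blind forecast of 48.0 kcal/mol for the barrier lies 9.8 kcal/mol under the calculated value. On the forming bond at C6: the blind forecast of 1.90 Å for O9-C6 at the transition state is 0.10 Å longer than the calculated value and counts as a hit. On the breaking bond at C6: the forecast of 1.92 Å for C6-O2 is 0.19 Å longer than the calculated value. On the position of the saddle point: the blind forecast that the transition state would be central holds: the transition state is central.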